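As drawn, the reaction `CCC/[CH:7]=[N+:2]1/CCC(=O)[N-:8]1.C[CH:5]=[O:1]>>CCC[C@H:7]1[N:2]2CCC(=O)[N:8]2[O:1][C@H:5]1C` places a propyl group and a hydrogen on C7, which is double-bonded to N2, the atom with the formal positive charge. N8, bonded to N2, has the formal negative charge and is also bonded to a carbonyl carbon. Two methylene groups link that carbonyl carbon to N2. The ring of this partner has five atoms. In the other partner, C5 carries a methyl group and a hydrogen and is double-bonded to O1. C7-C5 forms and N8-O1 forms, while C7-N2 drops to a single bond and C5-O1 drops to a single bond. The step drawn here, read from left to right, is a 1,3-dipolar cycloaddition of an azomethine imine to a carbonyl group. This way round is one of two ways in which these two partners could add; calculation alone does not settle which way such partners take in an experiment. The saddle point treated here has the exo shape.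

How high is the barrier at this saddle point, and from which starting point is it counted? What becomes of the number when the level of theory or the medium changes? Unless something else is named, an energy here is an electronic energy at ωB97M-V/def2-TZVP on geometries from B3LYP-D3(BJ)/def2-SVP in the gas phase and a barrier is counted from the separated molecules. For the exo saddle point the calculation gives a 24.3 kcal/mol barrier at ωB97M-V/def2-TZVP//B3LYP-D3(BJ)/def2-SVP in the gas phase, in electronic energy, above the separated molecules. The two partners also form a complex, the minimum at the reactant end of the path, and this complex is a second starting point. Counted from there, the same saddle point stands at a 34.2 kcal/mol barrier at ωB97M-V/def2-TZVP//B3LYP-D3(BJ)/def2-SVP in the gas phase, in electronic energy, above the complex of the two partners. How far apart do the two starting points lie? Counted from the complex of the two partners the barrier in electronic energy at B3LYP-D3(BJ)/def2-SVP in the gas phase is 11.8 kcal/mol higher than counted from the separated molecules. Keep basis-set superposition in mind: with a double-zeta basis, partners that sit close use each other's basis functions, so the complex and the saddle point both come out a few kcal/mol too low relative to the separated molecules.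

Next the structures stay fixed and only the method for the energy changes. One set of structures, the saddle point and the minima on both sides as optimised at B3LYP-D3(BJ)/def2-SVP, gives a barrier in electronic energy above the separated molecules in the gas phase of 21.3 kcal/mol at B3LYP-D3(BJ)/def2-SVP, 27.4 kcal/mol at B3LYP/6-31G(d), 19.8 kcal/mol at B3LYP-D3(BJ)/6-31G(d), 26.2 kcal/mol at ωB97X-D/def2-TZVP and 24.3 kcal/mol at ωB97M-V/def2-TZVP. Each of these values can also be set against the method that produced the geometries. Going from B3LYP-D3(BJ)/def2-SVP to B3LYP/6-31G(d)//B3LYP-D3(BJ)/def2-SVP, in electronic energy in the gas phase, raises the barrier, counted from the separated molecules, by 6.1 kcal/mol. In the same comparison, going from B3LYP-D3(BJ)/def2-SVP to B3LYP-D3(BJ)/6-31G(d)//B3LYP-D3(BJ)/def2-SVP, in electronic energy in the gas phase, lowers the barrier, counted from the separated molecules, by 1.5 kcal/mol, and going from B3LYP-D3(BJ)/def2-SVP to ωB97X-D/def2-TZVP//B3LYP-D3(BJ)/def2-SVP, in electronic energy in the gas phase, raises the barrier, counted from the separated molecules, by 4.9 kcal/mol.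

The last variation is the medium, with two continuum models for each of two solvents. For the first solvent, going from the gas phase to a conductor-like polarizable continuum model of acetonitrile at B3LYP-D3(BJ)/def2-SVP, in electronic energy, raises the barrier, counted from the separated molecules, by 4.2 kcal/mol, and going from the gas phase to the SMD (solvation model based on density) continuum model of acetonitrile at B3LYP-D3(BJ)/def2-SVP, in electronic energy, raises the barrier, counted from the separated molecules, by 3.9 kcal/mol. For the second solvent, going from the gas phase to a conductor-like polarizable continuum model of toluene at B3LYP-D3(BJ)/def2-SVP, in electronic energy, raises the barrier, counted from the separated molecules, by 2.3 kcal/mol, and going from the gas phase to the SMD (solvation model based on density) continuum model of toluene at B3LYP-D3(BJ)/def2-SVP, in electronic energy, raises the barrier, counted from the separated molecules, by 2.5 kcal/mol.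

Where does the step lead? The path has a 26.2 kcal/mol reaction energy at B3LYP-D3(BJ)/def2-SVP in the gas phase, in electronic energy, between the minima at the two ends of the path. It also has a 20.2 kcal/mol reaction energy at ωB97M-V/def2-TZVP//B3LYP-D3(BJ)/def2-SVP in the gas phase, in electronic energy, between the minima at the two ends of the path.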